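`CC(C)(C)[S@@:8](=[O:6])[S:2][CH2:3]C1OCCO1>>CC(C)(C)[S:8][OH:6].C1COC([CH:3]=[S:2])O1`

`CC(C)(C)[S@:8](=[O:6])[S:2][CH2:3]c1cc(F)cc(F)c1>>CC(C)(C)[S:8][OH:6].Fc1cc(F)cc([CH:3]=[S:2])c1`

Read from left to right, both reactions drawn here are of one class: each is a syn elimination of a thiosulfinate over five centres, giving a thiocarbonyl compound and a sulfenic acid.

The same reacting skeleton serves the 1,3-dioxolan-2-yl member and the 3,5-difluorophenyl member. In each, S8 carries a tert-butyl group, a double bond to O6 and a single bond to S2; S2 is bonded in turn to the methylene carbon C3, and H3 is one of the two hydrogen atoms on C3. In both reactions the H3-O6 bond forms, while the C3-H3 bond and the S2-S8 bond break. C3-S2 rises to a double bond and S8-O6 drops to a single bond. The reacting atoms H3, C3, S2, S8 and O6 form a ring of five atoms at the transition state. The one group that is changed sits directly on C3, itself a reacting atom. In the 1,3-dioxolan-2-yl member it is a saturated five-membered ring of three carbon and two oxygen atoms, bonded to C3 through the ring carbon that stands between the two oxygen atoms. In the 3,5-difluorophenyl member it is a six-membered benzene ring bonded to C3, with a fluorine atom on each of the two ring carbons meta to that bond. Each reaction gives two products. One, common to both members, is the tert-butyl sulfenic acid, in which S8 is singly bonded to O6 and O6 to the former H3. The other is a thiocarbonyl compound in which C3 keeps its remaining hydrogen atom and the ring of its member.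

For either member a barrier is the height above the reactant at its lowest located minimum; electronic energy and the gas phase apply to every barrier here; a gap is called only where it is larger than 1.0 kcal/mol; one set of geometries, from B3LYP-D3(BJ)/def2-SVP, serves both levels. For the 1,3-dioxolan-2-yl member the barrier at M06-2X/def2-TZVP is 27.1 kcal/mol, for the 3,5-difluorophenyl member it is 21.8 kcal/mol: the two lie 5.3 kcal/mol apart, and the 3,5-difluorophenyl member has the lower barrier. The 1,3-dioxolan-2-yl member's barrier stands at 28.4 kcal/mol and the 3,5-difluorophenyl member's at 23.9 kcal/mol at ωB97M-V/def2-TZVP; between the two lies a gap of 4.5 kcal/mol, the 3,5-difluorophenyl member being the lower. The 1,3-dioxolan-2-yl member's barrier moves by +1.3 kcal/mol from M06-2X/def2-TZVP to ωB97M-V/def2-TZVP, the 3,5-difluorophenyl member's by +2.1 kcal/mol; the gap between the two, counted as the 3,5-difluorophenyl member's barrier less the 1,3-dioxolan-2-yl member's, changes from -5.3 kcal/mol to -4.5 kcal/mol, by 0.8 kcal/mol. With 79 pairs of 61 reactions of this class counted, a gap moves by 0.1 kcal/mol in the median where a barrier moves by 2.1 kcal/mol (sizes alone), and by 0.3 kcal/mol or less in eight pairs of ten; where the gap is called at M06-2X/def2-TZVP, in 45 pairs, the order holds at ωB97M-V/def2-TZVP in 43, turns in none and is too close to call in 2; the count takes in this pair too. As for a further pair of this class, the gap at ωB97M-V/def2-TZVP is estimated as the gap at M06-2X/def2-TZVP, plus or minus 0.3 kcal/mol in eight cases of ten; a single barrier is another matter: its median move, 2.1 kcal/mol, is at least twice the gap's, 0.1 kcal/mol; these numbers leave aside how near either level comes to the truth. Worked on this pair: a move of 0.8 kcal/mol, beyond the allowance of 0.3 kcal/mol; the pair's order holds: the 3,5-difluorophenyl member has the lower barrier at M06-2X/def2-TZVP and at ωB97M-V/def2-TZVP.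

How often such an estimate holds was counted on some computed cases of the class; for further cases it may hold less often.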